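The bonds that have to be made and broken are named by the atom labels of the reaction as drawn, `COC[CH2:4][CH2:9][S@:7](C)=[O:2]>>COC[CH:4]=[CH2:9].C[S:7][OH:2]`. As drawn, from left to right, this step is a sulfoxide syn elimination. On the left stands a single molecule, `COC[CH2:4][CH2:9][S@:7](C)=[O:2]`, a methyl sulfoxide whose sulfur S7 carries a methyl group, the oxygen O2 and a three-carbon chain that ends in a methoxy group. C9 is the methylene bonded to S7, and C4 is the next carbon along the chain, a methylene that carries H4 and a methoxymethyl group. On the right stand two molecules: the alkene `[CH2:9]=[CH:4]COC`, methyl allyl ether, and `C[S:7][OH:2]`, methanesulfenic acid. The new bond is H4-O2: H4 passes from C4 to O2, and H4-C4 is lost. C9-S7 breaks, which takes the sulfur and its oxygen off the chain. S7-O2 drops to a single bond, and C4-C9 rises to a double bond, with C9 as the terminal methylene of the alkene and C4 bearing one hydrogen and the methoxymethyl group. S7 is drawn as a stereocentre in the sulfoxide; in the product it carries the methyl group and O2, and O2 now carries the former H4. The comparison is of electronic energies in the gas phase; the geometries come from B3LYP-D3(BJ)/def2-SVP and stay the same at both levels; reaction energies are differences between the separate, relaxed molecules of the two sides. This step's reaction energy is 19.3 kcal/mol at M06-2X/def2-TZVP and 21.0 kcal/mol at ωB97M-V/def2-TZVP; the shift is +1.7 kcal/mol. Over 87 counted steps of this class, shifts run from +1.5 kcal/mol to +2.3 kcal/mol in eight cases of ten, with a median of +1.9 kcal/mol; among those counted, this step lies inside that span. For a further step of this class, its reaction energy at M06-2X/def2-TZVP plus 1.9 kcal/mol stands for the one at ωB97M-V/def2-TZVP, allowing 0.4 kcal/mol, that span's farthest reach from its median; what the margin covers is the shift's spread among the counted steps, not the error of either level. On this step: 19.3 kcal/mol plus 1.9 kcal/mol gives 21.2 kcal/mol; at ωB97M-V/def2-TZVP the calculation gives 21.0 kcal/mol, 0.2 kcal/mol away, inside the margin.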